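`C[B:8](C)[C@H:9]1[CH:4]=[CH:5][CH:2]=[C:7]1Br`

A dimethylboryl group sits on C9, a ring carbon that also carries one hydrogen. Its neighbour C7 carries the bromine and shares a ring double bond with C2, while C4 and C5 share the other ring double bond. The step as drawn is `C[B:8](C)[C@H:9]1[CH:4]=[CH:5][CH:2]=[C:7]1Br>>C[B:8](C)[C@@:7]1(Br)[CH:9]=[CH:4][CH:5]=[CH:2]1`. The step drawn here, read from left to right, is a [1,5]-sigmatropic shift of a boryl group around a cyclopentadiene ring. Reading the two sides, the B8-C7 bond forms and the B8-C9 bond breaks, and boron ends up on the same carbon as the bromine. The ring bonds change as well: C9-C4 and C2-C5 each rise to a double bond, and C7-C2 and C5-C4 each drop to a single bond.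

The forecaster reasoned that the empty orbital on boron would lean toward C7 and accept electron density from the diene. The forecaster pictured boron bridging C9 and C7 at the saddle point. It judged a shift of this kind to be easy for boron. The two methyl groups and the bromine on C7 should still add some resistance. The forecaster reasoned that boron would sit on a saturated carbon in both isomers. The bromine would lose its conjugation with the diene and would share a saturated carbon with boron. The forecaster expected the product to lie above the reactant.

How high is the climb? Barriers are counted from the reactant at its lowest located minimum; unless something else is named they are given in electronic energy, in the gas phase, at ωB97M-V/def2-TZVP//B3LYP-D3(BJ)/def2-SVP. For the move of boron from C9 to C7, the calculation arrives at a 9.0 kcal/mol barrier in electronic energy above the reactant at its lowest located minimum at ωB97M-V/def2-TZVP//B3LYP-D3(BJ)/def2-SVP in the gas phase. The blind forecast of 10.0 kcal/mol for the barrier in electronic energy above the reactant at its lowest located minimum at ωB97M-V/def2-TZVP//B3LYP-D3(BJ)/def2-SVP in the gas phase was 1.0 kcal/mol too high, which counts as a hit.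

Other levels can be laid over the same structures. With the saddle point and the minima on both sides kept as optimised at B3LYP-D3(BJ)/def2-SVP, the barrier in electronic energy above the reactant at its lowest located minimum in the gas phase comes to 9.7 kcal/mol at B3LYP-D3(BJ)/def2-SVP, 7.0 kcal/mol at PBE0-D3(BJ)/def2-SVP, 7.7 kcal/mol at PBE0-D3(BJ)/def2-TZVP and 9.0 kcal/mol at ωB97M-V/def2-TZVP. Taken as a shift, in electronic energy in the gas phase, the change from B3LYP-D3(BJ)/def2-SVP to PBE0-D3(BJ)/def2-SVP//B3LYP-D3(BJ)/def2-SVP lowers the barrier, counted from the reactant at its lowest located minimum, by 2.7 kcal/mol. Measured against that same starting figure, in electronic energy in the gas phase, the change from B3LYP-D3(BJ)/def2-SVP to PBE0-D3(BJ)/def2-TZVP//B3LYP-D3(BJ)/def2-SVP lowers the barrier, counted from the reactant at its lowest located minimum, by 2.0 kcal/mol.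

Solvent comes last, with two liquids and two models for each. Starting with the first liquid, going from the gas phase to a conductor-like polarizable continuum model of acetonitrile at B3LYP-D3(BJ)/def2-SVP, in electronic energy, moves the barrier, counted from the reactant at its lowest located minimum, by 0.1 kcal/mol, which counts as about the same. With its second model, going from the gas phase to the SMD (solvation model based on density) continuum model of acetonitrile at B3LYP-D3(BJ)/def2-SVP, in electronic energy, moves the barrier, counted from the reactant at its lowest located minimum, by 0.1 kcal/mol, which counts as about the same. For the second liquid, going from the gas phase to a conductor-like polarizable continuum model of toluene at B3LYP-D3(BJ)/def2-SVP, in electronic energy, moves the barrier, counted from the reactant at its lowest located minimum, by 0.1 kcal/mol, which counts as about the same. Last of the four, going from the gas phase to the SMD (solvation model based on density) continuum model of toluene at B3LYP-D3(BJ)/def2-SVP, in electronic energy, moves the barrier, counted from the reactant at its lowest located minimum, by 0.1 kcal/mol, which counts as about the same.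

The step closes with a reaction energy of 2.7 kcal/mol in electronic energy between the minima at the two ends of the path at ωB97M-V/def2-TZVP//B3LYP-D3(BJ)/def2-SVP in the gas phase. The calculation also has a reaction energy of 3.1 kcal/mol in electronic energy between the minima at the two ends of the path at B3LYP-D3(BJ)/def2-SVP in the gas phase. Beside these stands a reaction energy of 2.0 kcal/mol in electronic energy between the separate, relaxed molecules of the two sides at ωB97M-V/def2-TZVP//B3LYP-D3(BJ)/def2-SVP in the gas phase. The blind forecast of 4.0 kcal/mol for the reaction energy in electronic energy between the separate, relaxed molecules of the two sides at ωB97M-V/def2-TZVP//B3LYP-D3(BJ)/def2-SVP in the gas phase was 2.0 kcal/mol too high, which counts as a hit.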